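Let us start with what is on the board. We have formaldehyde, `[O:7]=[CH2:5]`, and beside it `CO[CH:6]([NH2:2])[CH2:3]N`. In the second molecule C6 carries a methoxy group, the amino nitrogen N2 with its hydrogen H2, and the methylene carbon C3. C3 in turn bears a second amino group. In formaldehyde C5 is doubly bonded to O7 and has nothing else on it but hydrogens.

The products are `[H]/[N:2]=[CH:6]/OC` and `N[CH2:3][CH2:5][OH:7]`. Reading across, C5-C3 forms and O7-H2 forms, while C3-C6 breaks and H2-N2 breaks. C6-N2 rises to a double bond, and C5-O7 drops to a single bond. If we walk round the reacting atoms C5, C3, C6, N2, H2 and O7, they form a ring of six atoms at the transition state.

What would one say with nothing but these drawings? The forecaster reasoned that a saturated carbon moving between two partners should be costly, and that the bond from C3 to C6 should be strong. It thought the methoxy group on C6 and the amino group on C3 would help somewhat, yet it expected the barrier to stay very high. On timing, the forecaster argued that the light hydrogen should move first to the carbonyl oxygen, and that this transfer would then push the carbon shift. It therefore expected O7-H2 to change before C3-C6, and it pictured two stages through a single saddle point. The forecaster judged the overall exchange of bonds to be roughly thermoneutral, so it expected a central transition state.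

Now we walk the path itself. Two conventions for the board: what follows is electronic energy at B3LYP-D3(BJ)/def2-SVP in the gas phase wherever nothing else is named, with each barrier counted from the complex of the two partners, and bond orders are Wiberg bond orders in the IAO basis.

We begin near the reactant end and look at how the four bonds of the ring stand there: 2% into the stretch of the path in which the bonds change, the electronic energy at B3LYP-D3(BJ)/def2-SVP in the gas phase stands at 35.5 kcal/mol above the complex of the two partners; C5-C3 is 2.60 Å long (bond order 0.04), O7-H2 is 1.81 Å long (0.05), C3-C6 is 1.80 Å long (0.84), H2-N2 is 1.03 Å long (0.87).

Next we go to the middle of the stretch and look at the same four bonds, the two carbon-carbon contacts above all, and at where H2 sits between N2 and O7: 50% into that stretch the energy stands at 61.5 kcal/mol; C5-C3 is 2.24 Å long (bond order 0.38), O7-H2 is 1.54 Å long (0.17), C3-C6 is 2.37 Å long (0.33), H2-N2 is 1.07 Å long (0.72).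

Where is the top of the hill? In the calculation, the transition state comes at 52% of the stretch of the path in which the bonds change. Regarding its character, the blind forecast that the transition state would be central does not hold: judged by how far the bond changes have come, the transition state is early.

Which bond is furthest along at that place? We set one of the carbon-carbon bonds against one of the bonds of H2: C3-C6 is further along than O7-H2 at the transition state. For the two bonds of H2 themselves, along the path H2-N2 and O7-H2 change together. We can also mark the halfway places on the board: C3-C6 is half changed at 39% of the stretch of the path in which the bonds change, whereas O7-H2 is half changed at 65% of that stretch. As to the sequence, the blind forecast that O7-H2 would change before C3-C6 along the path does not hold: along the path O7-H2 lags behind C3-C6. The forecast that the path would run in two stages does not hold: along the path the bonds change in one stage.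

That leaves the height. The path we have walked has a barrier in electronic energy above the complex of the two partners at B3LYP-D3(BJ)/def2-SVP in the gas phase that comes to 61.5 kcal/mol. On the same geometries the second method yields a barrier in electronic energy above the complex of the two partners at ωB97M-V/def2-TZVP//B3LYP-D3(BJ)/def2-SVP in the gas phase that comes to 70.9 kcal/mol. On the height, then: the blind forecast of 50.0 kcal/mol for the barrier in electronic energy above the complex of the two partners at B3LYP-D3(BJ)/def2-SVP in the gas phase lies 11.5 kcal/mol under the calculated value.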